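`C[Si](C)(C)C/C=[C:9]1/[CH2:3][C:5](=O)[O:1]1>>C[Si](C)(C)CC=[C:9]=[O:1].O=[C:5]=[CH2:3]`

`O=[C:5]1[CH2:3]/[C:9](=C/OC(F)(F)F)[O:1]1>>O=[C:5]=[CH2:3].FC(F)(F)OC=[C:9]=[O:1]`

One class holds both reactions shown: taken from left to right as drawn, either one is a [2+2] cycloreversion of a 4-alkylidene beta-lactone to two ketenes.

A single group separates the two structures: the (trimethylsilyl)methyl member carries a (trimethylsilyl)methyl group at the position where the trifluoromethoxy member carries a trifluoromethoxy group. The left-hand side of each reaction holds one molecule, a four-membered ring of O1, C5, C3 and C9, with a carbonyl oxygen on C5 and an exocyclic carbon-carbon double bond on C9. The right-hand side holds two ketenes. One is unsubstituted ketene, made up of C3, C5 and the carbonyl oxygen, and both members give it. The other contains C9 and O1 and carries the varied group. In both reactions, C3-C9 and C5-O1 break. C3-C5 rises to a double bond, and O1-C9 rises to a double bond. The ring is gone on the right-hand side. On the left-hand side, the varied group is attached to the exocyclic carbon, which is bonded to C9, so the group stands one atom away from C9. On the right-hand side, it stands on the ketene carbon double-bonded to C9, again one atom away.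

The four reaction energies are computed at B3LYP-D3(BJ)/def2-SVP for the gas phase; a reaction energy is, for both members, the difference between the separate, relaxed molecules of the two sides, left-hand side subtracted from right-hand side; structures are not part of the comparison: reactants and products are those of B3LYP-D3(BJ)/def2-SVP, and so are the harmonic frequencies; two reaction energies within 1.0 kcal/mol of each other are too close to call; otherwise the more negative one is named as the lower; each free energy is that of ideal gases at 1 atm and 298.15 K; both reactions split one molecule into two; the entropy gained with the new free motion enters only the free energy, with a minus sign.

Taken in electronic energy, the reaction energy is 31.0 kcal/mol in the (trimethylsilyl)methyl member's case and 34.7 kcal/mol in the trifluoromethoxy member's: the (trimethylsilyl)methyl member is lower in reaction energy by 3.7 kcal/mol.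

In free energy the reaction energy of the (trimethylsilyl)methyl member is 13.5 kcal/mol and that of the trifluoromethoxy member 17.4 kcal/mol; the (trimethylsilyl)methyl member's reaction energy is the lower of the two, by 3.9 kcal/mol.

On paper, the trifluoromethoxy member's reaction forwards and the (trimethylsilyl)methyl member's backwards add up to an exchange, whose energy is the trifluoromethoxy member's reaction energy less the (trimethylsilyl)methyl member's.

As the kind of energy changes, the (trimethylsilyl)methyl member's reaction energy shifts by -17.5 kcal/mol, the trifluoromethoxy member's by -17.3 kcal/mol; with its sign, the difference is +3.7 kcal/mol before and +3.9 kcal/mol after the change, 0.2 kcal/mol apart.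

For 39 pairs from 40 reactions of the class, one reaction energy shifts by 17.1 kcal/mol and a pair's difference by 0.3 kcal/mol (median sizes); in eight pairs out of ten the difference changes by 0.8 kcal/mol at most; ranking is possible in electronic energy for 33 pairs: in free energy the ranking comes out the same in 31, opposite in none, too close to call in 2; this pair is part of that count.

If a further pair from the class is to be judged, carry the difference in electronic energy over unchanged; eight times out of ten the difference in free energy lies within 0.8 kcal/mol of that; the lower member stays the lower in 31 of 33 pairs that can be ranked; the 0.3 kcal/mol of a difference compares with 17.1 kcal/mol for a reaction energy on its own: at least double; the 0.8 kcal/mol reflects how the differences scatter, not how accurate the harmonic treatment is.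

In this pair the difference changes by 0.2 kcal/mol, within the rule's 0.8 kcal/mol; the ranking is the same both times: the (trimethylsilyl)methyl member lies lower in electronic energy and in free energy.

How often such an estimate holds was counted on some computed cases of the class; for further cases it may hold less often.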